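How do I read this step from its structures, atom by atom?

Start with the groups that sit on and next to the reacting atoms in the drawing: `c1cc([C:3]([CH:2]=[C:4]=[O:9])=[O:6])ccn1.[CH:5]#[CH:10]>>c1cc(-[c:3]2[cH:2][c:4](=[O:9])[cH:10][cH:5][o:6]2)ccn1`. The step drawn here, read from left to right, is a [4+2] cycloaddition of an alpha-oxoketene with an alkyne to a 4H-pyran-4-one.

On the left stands the alpha-oxoketene. Its O6 is the oxygen of a ketone carbonyl at C3, and C3 carries a pyridine ring, attached through the carbon opposite the ring nitrogen. C3 is joined to C2, which bears one hydrogen, and C2 is double-bonded to C4, the ketene carbon, which holds O9. Beside it stands the alkyne, ethyne, whose C5 and C10 each carry one hydrogen.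

On the right stands one molecule: a six-membered ring with one oxygen among its atoms and the pyridine ring as its substituent. Two bonds are new, O6-C5 and C4-C10. No bond is gone outright; the remaining change lies in the drawn bond orders. O6-C3 drops to a single bond, and C2-C4 drops to a single bond. C3-C2 rises to a double bond, and C5-C10 is a triple bond on the left and a double bond on the right. O6 now links C3 to C5, and C4 stands between C2 and C10.

All energies are electronic energies in the gas phase; the geometries come from B3LYP-D3(BJ)/def2-SVP and stay the same at both levels; by reaction energy is meant the difference between the separate, relaxed molecules of the two sides. This step's reaction energy is -64.9 kcal/mol at B3LYP-D3(BJ)/def2-SVP and -57.5 kcal/mol at ωB97M-V/def2-TZVP; that is a shift of +7.4 kcal/mol. In this class, with 277 steps counted, shifts run from +4.5 kcal/mol to +7.2 kcal/mol in eight cases of ten, with a median of +6.0 kcal/mol; among those counted, this step lies over that span. With a further step of this class in hand, the reaction energy at ωB97M-V/def2-TZVP is estimated as the one at B3LYP-D3(BJ)/def2-SVP plus 6.0 kcal/mol, give or take 1.5 kcal/mol, as far as that span reaches from the median; such a margin covers the move from one level to the other and says nothing of the error left at the second. On this step: -64.9 kcal/mol plus 6.0 kcal/mol gives -58.9 kcal/mol, where ωB97M-V/def2-TZVP gives -57.5 kcal/mol; the difference, 1.4 kcal/mol, is inside the margin; since the margin is the span's longer side, a step beyond the end nearer the median can still lie inside it.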